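Which bonds does the step `[F:9][C:6][F:3].COc1ccc(C(C)(C)[C:5]#[CH:1])cc1>>COc1ccc(C(C)(C)[C:5]2=[CH:1][C@:6]2([F:9])[F:3])cc1` make and break, between which labelled atoms, and what stands at those atoms as drawn?

The step drawn here, read from left to right, is an addition of a singlet carbene to an alkyne (a cyclopropene forms).

Two bonds have to be made, C6-C1 and C6-C5, and the drawing has none that breaks. Both new bonds start from one atom, C6, the carbene carbon. That carbon is drawn with two neighbours, F9 and F3, and with no hydrogen atom and no formal charge. The other reactant is a terminal alkyne: C1-C5 is its triple bond, and in the product that bond is drawn double. C1 is the end of the alkyne and carries one hydrogen atom. C5 is the inner alkyne carbon, and its remaining bond runs to a carbon that bears two methyl groups and a benzene ring, with no hydrogen on it. The benzene ring carries a methoxy group at the ring position opposite that carbon, an oxygen atom joined to a methyl group. In the product C1, C5 and C6 make up a ring of three atoms, with both fluorine atoms on C6.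

Every structure stays as optimised in the gas phase; a solvent model changes the energy alone; as its zero a barrier has the separated molecules; every barrier here is an electronic energy at B3LYP-D3(BJ)/def2-SVP. From a conductor-like polarizable continuum model of acetonitrile to the SMD (solvation model based on density) continuum model of acetonitrile this step's barrier goes from 7.0 kcal/mol to 4.8 kcal/mol, a shift of -2.2 kcal/mol with the change of model. Among the steps counted for the class, 95 in all, the median of the shifts is -1.9 kcal/mol, and -2.2 kcal/mol to -1.3 kcal/mol is the span of eight in ten; this step is one of the counted; it lies at the lower edge of that span. As for a further step of this class, take 1.9 kcal/mol off its barrier in the conductor-like model of acetonitrile to estimate the one in the SMD model of acetonitrile; the margin that goes with the estimate is 0.6 kcal/mol, the span's greatest distance from the median; the margin speaks of the shift alone and leaves open whether either model is right. On the present step 7.0 kcal/mol less 1.9 kcal/mol comes out at 5.1 kcal/mol, beside 4.8 kcal/mol computed in the SMD model of acetonitrile; the two lie 0.3 kcal/mol apart, inside the margin; had nothing been taken off, 2.2 kcal/mol would lie between the two.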